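`C[C:1](=[CH2:5])[CH2:7][O:2][S@:4](=O)c1ccc([N+](=O)[O-])cc1`

Take the bonds C5-S4 and C7-O2 in this reaction: `C[C:1](=[CH2:5])[CH2:7][O:2][S@:4](=O)c1ccc([N+](=O)[O-])cc1>>C[C:1]([CH2:5][S:4](=O)(c1ccc([N+](=O)[O-])cc1)=[O:2])=[CH2:7]`. As drawn, from left to right, this step is a [2,3] rearrangement of an allyl sulfinate to an allyl sulfone.

On the left stands the allyl sulfinate. Its sulfur, S4, carries three groups: the oxygen O2, a second oxygen joined by a double bond, and a benzene ring with a nitro group para to the sulfur. The drawing gives S4 a defined configuration. O2 links S4 to C7, a methylene carbon. C7 is joined to C1, and C1 carries a methyl group and a double bond to C5, a terminal methylene carbon.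

On the right stands the allyl sulfone. S4 now has four partners: O2, the second oxygen, the aryl ring and C5. Both oxygens are drawn with double bonds to S4, and the drawing marks no configuration at the sulfur. C5 is now a methylene carbon between S4 and C1. C7 is now the terminal methylene carbon.

C5-S4 is the new bond on the product side, joining the methylene end of the alkene to the sulfur. C7-O2 is gone, and the oxygen O2 stays bound to S4 alone. C1-C7 rises to a double bond, C5-C1 drops to a single bond, and O2-S4 rises to a double bond. At the transition state the reacting atoms form a ring of five atoms: S4, O2, C7, C1 and C5.

Each reaction energy is taken between the reactant and the product, each at its lowest located minimum; the energies are electronic, in the gas phase; the two levels differ in how the energy is computed, not in the structures: the geometries are those of B3LYP-D3(BJ)/def2-SVP. At B3LYP-D3(BJ)/def2-SVP this step's reaction energy is 4.0 kcal/mol; at ωB97M-V/def2-TZVP it is -10.2 kcal/mol; the shift is -14.2 kcal/mol; so the reaction energy changes sign with the level. Within the class, over 98 counted steps, the shift has its median at -14.6 kcal/mol; -15.4 kcal/mol to -13.5 kcal/mol holds eight of ten; this step, not one of those counted, lies inside that span. On a further step of the class, its reaction energy at B3LYP-D3(BJ)/def2-SVP less 14.6 kcal/mol stands for the one at ωB97M-V/def2-TZVP; 1.1 kcal/mol is the margin (how far that span reaches from its median); it is the shift's spread that the margin measures: how near either level comes to the true value is another matter. This step by the rule: 4.0 kcal/mol less 14.6 kcal/mol comes to -10.6 kcal/mol; at ωB97M-V/def2-TZVP the calculation gives -10.2 kcal/mol, a gap of 0.4 kcal/mol, inside the margin; the rule aside, 14.2 kcal/mol separates the value at B3LYP-D3(BJ)/def2-SVP from the value at ωB97M-V/def2-TZVP.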